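A ring of five reacting atoms carries every bond change in this step, here in the trifluoromethyl member of the pair: `FC(F)(F)[C:4]#[N+:5][O-:2].COC[C:8](C(F)F)=[O:1]>>COC[C@@:8]1(C(F)F)[O:2][N:5]=[C:4](C(F)(F)F)[O:1]1`. C4, N5 and O2 come from `[O-][N+]#CC(F)(F)F`, while C8 and O1 are the carbonyl carbon and oxygen of `COCC(=O)C(F)F`. In the hydrogen member the ketone stays as it is and its partner is `C#[N+][O-]`, which gives `[CH:4]#[N+:5][O-:2].COC[C:8](C(F)F)=[O:1]>>COC[C@@:8]1(C(F)F)[O:2][N:5]=[CH:4][O:1]1`. Reading the two drawings, two bonds form, C4-O1 and O2-C8. O1-C8 drops to a single bond, and C4-N5 drops to a double bond.

The one change is the group on C4, hydrogen in one member and trifluoromethyl in the other. C4 gains a bond in the step, and the varied group stands directly on that reacting atom. Three things have to be known before anything can be said about this group. What does it do to the barrier? What does it do, at the transition state, to the new bonds at C4 and at C8? Where does the step end?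

Energies need a convention: Unless something else is named, an energy here is an electronic energy at ωB97M-V/def2-TZVP on geometries from B3LYP-D3(BJ)/def2-SVP in the gas phase, and a barrier is counted from the separated molecules. The barrier is the first thing to settle, and in the calculation going from the hydrogen member to the trifluoromethyl member lowers the barrier in electronic energy above the separated molecules at ωB97M-V/def2-TZVP//B3LYP-D3(BJ)/def2-SVP in the gas phase by 1.1 kcal/mol, from 12.8 kcal/mol to 11.7 kcal/mol.

A barrier is one number. The transition state behind it has to be inspected bond by bond, and for that the measure must be fixed: bond orders are Wiberg bond orders in the IAO basis, at B3LYP-D3(BJ)/def2-SVP. Where on the path does each saddle point lie? The transition state is early in both members.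

The changed group sits on C4, and the bond to examine is C4-O1, then its partner O2-C8. How much of its change in bond order has each one made, in one member against the other? The two members are about the same in the mean share of their change in bond order that the two forming bonds have made, the share of its change in bond order that C4-O1 has made, the share of its change in bond order that O2-C8 has made and the synchronicity, all at the transition state.

Does either new bond run in front inside a single member? Taking the substituted case, C4-O1 and O2-C8 are about equally far along at the transition state of the trifluoromethyl member. The check has to be repeated on the other side of the pair: O2-C8 and C4-O1 are about equally far along at the transition state of the hydrogen member.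

The end of the step still has to be compared. Each product holds the closed ring of C8, O2, N5, C4 and O1. Between the two members, the reaction energy in electronic energy between the separate, relaxed molecules of the two sides at ωB97M-V/def2-TZVP//B3LYP-D3(BJ)/def2-SVP in the gas phase for the trifluoromethyl member, -44.4 kcal/mol, is lower than that for the hydrogen member, -41.6 kcal/mol.

A sceptic also asks how far the barrier effect hangs on the method used for the energies. For the geometry calculation itself, the barrier in electronic energy above the separated molecules at B3LYP-D3(BJ)/def2-SVP in the gas phase for the hydrogen member, 10.3 kcal/mol, is higher than that for the trifluoromethyl member, 8.6 kcal/mol.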